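`N[C:7]1=[N:8][O:6][C:2](O)([CH3:3])C1`

At the saddle point the reacting atoms C3, C2 and C7 form a ring of four atoms with the methylene carbon that bridges C2 and C7, a point that the labelled equation `N[C:7]1=[N:8][O:6][C:2](O)([CH3:3])C1>>N[C@@:7]1([CH3:3])C[C-:2](O)[O+:6]=[N:8]1` makes plain. The reactant `[CH3:3][C:2]1(O)C[C:7](N)=[N:8][O:6]1` is a five-membered heterocycle in which C2 carries a hydroxyl group and the methyl carbon C3, is joined to the ring oxygen O6, and is linked through a methylene group to C7. C7 bears the amino group and is drawn with a double bond to N8, which in turn is bonded to O6. In the step the methyl group leaves one ring carbon for the other: C2-C3 breaks and C3-C7 forms. The product `[CH3:3][C@:7]1(N)C[C-:2](O)[O+:6]=[N:8]1` keeps the five-membered heterocycle. As drawn, C7 is now a stereocentre with four single bonds, C7-N8 drops to a single bond, the double bond lies between N8 and O6, O6 carries a formal positive charge and C2 a formal negative one.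

The saddle point and the minima on both sides of it were optimised at B3LYP-D3(BJ)/def2-SVP; every other level enters as a single point on those structures. How high is the climb for this methyl shift, and how much does the number move from one level to the next? One convention comes ahead of the energies: barriers are counted from the minimum at the reactant end of the path; unless something else is named they are given in electronic energy, in the gas phase, at B3LYP-D3(BJ)/def2-SVP.

For the methyl shift, the barrier in electronic energy above the minimum at the reactant end of the path in the gas phase, always with the saddle point and the minima on both sides as optimised at B3LYP-D3(BJ)/def2-SVP, comes to 81.5 kcal/mol at B3LYP-D3(BJ)/def2-SVP, 82.4 kcal/mol at B3LYP/def2-SVP and 86.8 kcal/mol at M06-2X/def2-TZVP.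

The energy of the product side is the second quantity. At the geometry's own level the calculation finds a 52.5 kcal/mol reaction energy in electronic energy between the minima at the two ends of the path at B3LYP-D3(BJ)/def2-SVP in the gas phase. With the dispersion term left out there is a 53.0 kcal/mol reaction energy in electronic energy between the minima at the two ends of the path at B3LYP/def2-SVP//B3LYP-D3(BJ)/def2-SVP in the gas phase. The third level yields a 55.1 kcal/mol reaction energy in electronic energy between the minima at the two ends of the path at M06-2X/def2-TZVP//B3LYP-D3(BJ)/def2-SVP in the gas phase.

Now the shifts of the barrier, in the same order of levels. As for the dispersion term, at B3LYP-D3(BJ)/def2-SVP, in electronic energy, the D3(BJ) dispersion term moves the barrier, counted from the minimum at the reactant end of the path, by 0.9 kcal/mol, which counts as about the same. As for the third level, set against B3LYP-D3(BJ)/def2-SVP, M06-2X/def2-TZVP//B3LYP-D3(BJ)/def2-SVP raises the barrier, counted from the minimum at the reactant end of the path, by 5.3 kcal/mol, both in electronic energy in the gas phase.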